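`FC(F)(F)c1ccc([C:5]#[CH:1])cc1.C[S:6][OH:4]`

Which of C5-H4, C1-S6 and O4-H4 have to be made, and which broken, in `FC(F)(F)c1ccc([C:5]#[CH:1])cc1.C[S:6][OH:4]>>C[S@:6](/[CH:1]=[CH:5]/c1ccc(C(F)(F)F)cc1)=[O:4]`?

As drawn, from left to right, this step is a syn addition of a sulfenic acid to an alkyne over five centres, giving the vinyl sulfoxide.

C5-H4 and C1-S6 have to be made, and O4-H4 has to be broken.

What are the two molecules? The left-hand one is a terminal alkyne. C1 is its end carbon and bears one hydrogen. C5 is its inner carbon and bears a benzene ring, and that ring carries a trifluoromethyl group para to C5. The right-hand one has a methyl group on S6, a single bond from S6 to O4, and H4 on O4.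

Which new bond belongs to which end of the alkyne? C1-S6 forms at the end carbon, the one with the hydrogen. C5-H4 forms at the inner carbon, the one with the ring. O4-H4 breaks, and O4 then bears no hydrogen.

What becomes of the link between the two carbons? C5-C1 is drawn triple in the alkyne and double in the product, and each carbon carries one new substituent.

What is new in the product? C1 bears S6 and its hydrogen, C5 bears the former H4 and the ring, and S6 and the ring stand trans across the double bond. S6 has a double bond to its oxygen beside its methyl group and its new bond to C1, and the drawing fixes its configuration.

One level throughout, B3LYP-D3(BJ)/def2-SVP, geometries and harmonic frequencies included; 298.15 K, ideal gases at 1 atm each; in this class two molecules meet at the saddle point; each barrier is taken from the separated molecules. The Gibbs free energy of activation is the electronic barrier plus the changes in zero-point energy and thermal enthalpy, plus the entropy term, which is minus the temperature times the change in entropy. This step's barrier goes from 9.1 kcal/mol in electronic energy to 18.7 kcal/mol in free energy: by +9.6 kcal/mol. By itself the entropy term is +11.4 kcal/mol: two molecules that moved freely are one unit at the saddle point, and that motion is now vibration. 338 of this class's steps give a median correction of +10.7 kcal/mol; their middle four fifths span +9.4 kcal/mol to +12.2 kcal/mol; the step told here lies inside that range. A margin of 1.5 kcal/mol around the electronic barrier plus 10.7 kcal/mol took in at least four in five of these steps: keep it for a further step. Applied here the rule yields 19.8 kcal/mol, the calculation 18.7 kcal/mol; that leaves 1.1 kcal/mol, which is inside the margin.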